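`C[C:4](=O)[N+:7](=[CH2:1])[CH-:9][C:8]#[CH:3]`

Let us start with the bonds. One bond has to be made, C4-C3, and one has to be broken, C4-N7. We draw the reactant as `C[C:4](=O)[N+:7](=[CH2:1])[CH-:9][C:8]#[CH:3]` and the product as `C[C:4](=O)[CH:3]=[C:8]=[CH:9][N:7]=[CH2:1]`, and we read what we can from the two drawings.

C4 is the carbonyl carbon of the acetyl group. In the reactant it hangs on N7, which carries a formal positive charge and is doubly bonded to the methylene carbon C1. N7 is also bonded to C9, which carries the formal negative charge, and C9 is bonded to C8, which is triply bonded to the terminal carbon C3. In the product the acetyl group stands on C3, and N7 keeps only C1 and C9 as neighbours, with both formal charges gone. So the acetyl group travels from one end of the chain N7, C9, C8, C3 to the other end.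

Now the rest of the chain. C9-C8 rises to a double bond. C3-C8 drops to a double bond, so the product holds two double bonds that share C8. If we count the atoms that take part, C4, N7, C9, C8 and C3, we get a ring of five atoms at the transition state.

What is open? Where on the path does the transition state lie? How high is it? How do C4-C3 and C4-N7 stand at the top, and how do they stand near the product end? Does the path run in a single stage?

Two conventions for the whiteboard. On bond orders, the bond orders are of Wiberg's kind, in the IAO basis. On energies, barriers are counted from the minimum at the reactant end of the path; unless something else is named they are given in electronic energy, in the gas phase, at B3LYP-D3(BJ)/def2-SVP.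

We take the shape of the path to begin with, and the calculation gives that the path has a single stage. Then we look at C4 at the top of the path, where it sits between its old partner and its new one. The calculation gives that at 42% of the stretch of the path in which the bonds change the electronic energy at B3LYP-D3(BJ)/def2-SVP in the gas phase is 32.9 kcal/mol above the minimum at the reactant end of the path, with C4-C3 at 2.05 Å (bond order 0.37), C4-N7 at 1.97 Å (0.42). As for where that places it, judged by how far the bond changes have come, the transition state is central.

For each of the two bonds we can also ask where its own change reaches the midpoint. By the calculation, C4-N7 reaches half of its change at 41% of the stretch of the path in which the bonds change, and C4-C3 reaches half of its change at 49% of that stretch.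

The height of the top is then our next question. The calculation gives a barrier in electronic energy above the minimum at the reactant end of the path at B3LYP-D3(BJ)/def2-SVP in the gas phase that comes to 32.9 kcal/mol. With the second functional on the same geometries, the calculation gives a barrier in electronic energy above the minimum at the reactant end of the path at ωB97M-V/def2-TZVP//B3LYP-D3(BJ)/def2-SVP in the gas phase that comes to 34.3 kcal/mol.

What remains is the product end, where we look at the acetyl carbon once again and at its distance from N7. There the calculation gives that at 97% of the stretch of the path in which the bonds change the electronic energy at B3LYP-D3(BJ)/def2-SVP in the gas phase is 3.1 kcal/mol above the minimum at the reactant end of the path, with C4-C3 at 1.54 Å (bond order 0.93), C4-N7 at 2.57 Å (0.03).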